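Methyl groups, a carbonyl oxygen and a substituted benzene ring stand on or next to the reacting atoms of `COc1ccc([C:4](=O)[O:1]/[C:7](C)=[N:6]/C)cc1>>COc1ccc([C:4](=O)[N:6](C)[C:7](C)=[O:1])cc1`.

The step drawn here, read from left to right, is a Mumm rearrangement.

What does the reactant carry at each reacting atom? C4 is a carbonyl carbon. It bears the benzene ring, a doubly bonded oxygen of its own, and O1. The ring has a methoxy group para to C4. O1 links C4 to C7, so this oxygen stands between two carbons. C7 bears a methyl group and a double bond to N6. N6 bears a methyl group as its one other substituent. Outside the benzene ring, the molecule is an open chain.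

Which bonds change, and between which atoms? All four lie among C4, O1, C7 and N6. N6-C4 forms. O1-C4 breaks. C7-O1 rises to a double bond. C7-N6 drops to a single bond. The aroyl group thus passes from O1 to N6.

What is new in the product, `COc1ccc([C:4](=O)[N:6](C)[C:7](C)=[O:1])cc1`? N6 now bears two carbonyl carbons, C4 and C7, beside its methyl group. O1 is now the carbonyl oxygen of an acetyl group.

What stays as it was? The methoxy group, the benzene ring and the carbonyl oxygen on C4 keep their bonds as drawn, and so do both methyl groups. Reactant and product are neutral molecules with the same atoms, and the step takes one molecule to one molecule.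

Electronic energies in the gas phase, barriers from the reactant at its lowest located minimum; both levels on geometries from B3LYP-D3(BJ)/def2-SVP.

This step's barrier is 23.2 kcal/mol at B3LYP/def2-SVP and 21.9 kcal/mol at B3LYP-D3(BJ)/def2-SVP: it moves by -1.3 kcal/mol. That move has a median of -0.9 kcal/mol in its class (52 steps computed alike) and runs from -1.8 kcal/mol to +0.3 kcal/mol in eight of ten: this step lies inside that span. The barrier at B3LYP/def2-SVP with the class's median added came within 1.2 kcal/mol of the barrier at B3LYP-D3(BJ)/def2-SVP in eight of ten or more of these steps: allow for as much on a next step of the class. On this step itself 23.2 kcal/mol with the median added gives 22.3 kcal/mol, 0.4 kcal/mol from the 21.9 kcal/mol at B3LYP-D3(BJ)/def2-SVP: within that allowance; taken as it is, the barrier at B3LYP/def2-SVP misses that at B3LYP-D3(BJ)/def2-SVP by 1.3 kcal/mol; this step is one of the 52 steps counted.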